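`O=[S@@:4]1[CH2:8][CH:7]=[CH:1][CH2:6][O:5]1`

Both reactants are built on the same six-membered ring: S4 carries its exocyclic oxygen and is bonded to C8 and to O5, O5 is bonded to C6, C6 to C1, C1 is double-bonded to C7, and C7 is bonded to C8. In the hydrogen member, `O=[S@@:4]1[CH2:8][CH:7]=[CH:1][CH2:6][O:5]1`, C7 carries a hydrogen; in the 2-methoxyphenyl member, `COc1ccccc1[C:7]1=[CH:1][CH2:6][O:5][S@@:4](=O)[CH2:8]1`, C7 carries the 2-methoxyphenyl group, and nothing else differs.

In this step two bonds break, C8-S4 and C6-O5. C7-C1 drops to a single bond, while C8-C7, C1-C6 and O5-S4 each rises to a double bond. The ring comes apart into `O=S=O` and `C=CC=C`, or `C=CC(=C)c1ccccc1OC` in the substituted case. At the transition state the reacting atoms form a ring of six atoms, exo in both members.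

The group stands on C7, an atom that neither gains nor gives up a neighbour in the ring's skeleton and only changes its bond orders. Next to C7 sits C8, the carbon end of the breaking C8-S4. C6 sits beyond C1. What does a group in that place do to the barrier? Does the C8-S4 distance at the transition state change, and does C6-O5 change with it? How evenly do the two bonds go, and where does the step end?

The convention for all energies here: barriers are counted from the reactant at its lowest located minimum; unless something else is named they are given in electronic energy, in the gas phase, at ωB97M-V/def2-TZVP//B3LYP-D3(BJ)/def2-SVP. On the barrier itself, from the hydrogen member to the 2-methoxyphenyl member the barrier in electronic energy above the reactant at its lowest located minimum at ωB97M-V/def2-TZVP//B3LYP-D3(BJ)/def2-SVP in the gas phase goes down by 1.5 kcal/mol, from 27.0 kcal/mol to 25.5 kcal/mol.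

Now the transition states, starting at the bond next to the group. C8-S4 at the transition state of the hydrogen member, 2.35 Å, is longer than that bond at the transition state of the 2-methoxyphenyl member, 2.22 Å. At the other end of the breaking pair, C6-O5 at the transition state of the 2-methoxyphenyl member, 2.04 Å, is longer than that bond at the transition state of the hydrogen member, 1.95 Å.

For how far each bond has come, note that the bond orders are of Wiberg's kind, in the IAO basis, at B3LYP-D3(BJ)/def2-SVP. Taking the two breaking bonds as a pair, the mean share of their change in bond order that the two breaking bonds have made at the transition state of the hydrogen member, 57%, and that at the transition state of the 2-methoxyphenyl member, 55%, are about the same. Bond by bond in the hydrogen member, C6-O5 and C8-S4 are about equally far along at the transition state of the hydrogen member. How evenly do they go in each member? The synchronicity at the transition state of the hydrogen member, 1.00, is larger than that at the transition state of the 2-methoxyphenyl member, 0.87. On the path as a whole, the transition state is central in both members.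

The step ends at the separate molecules, and there the reaction energy in electronic energy between the separate, relaxed molecules of the two sides at ωB97M-V/def2-TZVP//B3LYP-D3(BJ)/def2-SVP in the gas phase for the 2-methoxyphenyl member, 11.1 kcal/mol, is higher than that for the hydrogen member, 8.8 kcal/mol. For a second view of the climb, the barrier in electronic energy above the reactant at its lowest located minimum at B3LYP-D3(BJ)/def2-SVP in the gas phase for the hydrogen member, 21.2 kcal/mol, and that for the 2-methoxyphenyl member, 20.9 kcal/mol, are about the same.

Does the C8-S4 distance at the transition state go along with the barrier in this pair?

In this pair the lower barrier in electronic energy above the reactant at its lowest located minimum at ωB97M-V/def2-TZVP//B3LYP-D3(BJ)/def2-SVP in the gas phase goes with the shorter C8-S4 distance at the transition state.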